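`[CH:4]#[N+:2][S-:9].C[C:3](C)=[CH:8]c1ncco1`

Notes to self on this step. The bonds to make are C4-C8 and S9-C3, in `[CH:4]#[N+:2][S-:9].C[C:3](C)=[CH:8]c1ncco1>>C[C:3]1(C)[S:9][N:2]=[CH:4][C@@H:8]1c1ncco1`. C8-C3 is a double bond in the alkene and drops to a single bond in the product. C4-N2 is drawn as a triple bond on the left and as a double bond on the right. No bond breaks outright in the drawing.

Now the atoms. In the nitrile sulfide `[CH:4]#[N+:2][S-:9]` the chain runs C4, N2, S9, with the formal positive charge on N2 and the formal negative charge on S9. In the alkene `C[C:3](C)=[CH:8]c1ncco1`, C3 carries the two methyl groups, and C8 carries one hydrogen and the oxazole ring. C4 goes to C8 and S9 goes to C3, so the two ends of the chain close onto the two alkene carbons. The new ring is made of C3, S9, N2, C4 and C8. In the product, C3 is bonded to S9, C8 and both methyl groups, and C4 keeps its hydrogen. S9 has two single bonds, to N2 and C3, and the formal charges on N2 and S9 are gone. The oxazole ring on C8 is drawn the same on both sides. The drawn product `CC1(C)SN=C[C@@H]1c1ncco1` carries two five-membered rings.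

The step drawn here, read from left to right, is a 1,3-dipolar cycloaddition of a nitrile sulfide to an alkene.

Conventions, so I keep them straight: what follows is electronic energy at B3LYP-D3(BJ)/def2-SVP in the gas phase wherever nothing else is named, with each barrier counted from the complex of the two partners. Also, bond orders are Wiberg bond orders in the IAO basis and charges are IAO charges.

Look at the two pairs of atoms that have to meet, C4 with C8 and S9 with C3: at 3% of the stretch of the path in which the bonds change the electronic energy at B3LYP-D3(BJ)/def2-SVP in the gas phase is 12.2 kcal/mol above the complex of the two partners, with C4-C8 at 2.62 Å (bond order 0.05), S9-C3 at 2.99 Å (0.06).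

How many stages does the path have? The path runs in one stage.

Where does the transition state lie? The transition state comes at 32% of the stretch of the path in which the bonds change. Judged by how far the bond changes have come, the transition state is early.

How high is that saddle point? The calculation finds a barrier in electronic energy above the complex of the two partners at B3LYP-D3(BJ)/def2-SVP in the gas phase that comes to 18.3 kcal/mol, and right beside it stands a barrier in electronic energy above the complex of the two partners at ωB97M-V/def2-TZVP//B3LYP-D3(BJ)/def2-SVP in the gas phase that comes to 20.2 kcal/mol.

Which of the two new bonds has come further at the transition state? C4-C8 and S9-C3 are about equally far along at the transition state.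

And where along the stretch is each of them half changed? C4-C8 is half changed at 43% of the stretch of the path in which the bonds change, and S9-C3 is half changed at 48% of that stretch.

Back to C4-C8 and S9-C3 once more: at 49% of the stretch of the path in which the bonds change the electronic energy at B3LYP-D3(BJ)/def2-SVP in the gas phase is 13.8 kcal/mol above the complex of the two partners, with C4-C8 at 1.94 Å (bond order 0.59), S9-C3 at 2.64 Å (0.47).

At 49% of that stretch the path is not yet at its end: the energy there lies 40.9 kcal/mol above the minimum at the product end of the path. For the whole step the calculation gives a -27.1 kcal/mol reaction energy in electronic energy between the minima at the two ends of the path at B3LYP-D3(BJ)/def2-SVP in the gas phase. With the geometries unchanged, a better level, ωB97M-V/def2-TZVP, gives this step a reaction energy of -38.3 kcal/mol.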